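What does nitrous oxide do to this alkyne, and how high is the barrier of that step?

Let us start with the groups on the reacting atoms, as the drawing has them: `[N-:7]=[N+:1]=[O:9].COC(C[C:6]#[CH:3])OC>>COC(C[c:6]1[o:9][n:1][n:7][cH:3]1)OC`. As drawn, from left to right, this step is a 1,3-dipolar cycloaddition of nitrous oxide to an alkyne.

Take the small molecule on the left of the drawing. N1 is the middle atom of its chain and carries a formal positive charge. It is double-bonded to O9 at one end and to N7 at the other, and N7 carries a formal negative charge. In the alkyne, C3 is the end of the triple bond and bears one hydrogen. C6, the other carbon of that triple bond, bears a methylene group. That methylene group is joined to a carbon carrying two methoxy groups and one hydrogen.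

Two bonds form in this step. O9-C6 joins the oxygen end of the chain to the substituted alkyne carbon, and N7-C3 joins the nitrogen end to the alkyne carbon with the hydrogen. O9-N1 drops to a single bond. C6-C3, drawn triple in the alkyne, is drawn double in the product. What is new in the product is a five-membered ring, in which C6 now bears O9 beside its methylene group and C3 bears N7 beside its hydrogen.

Measured from the separated molecules, the two barriers share one level, B3LYP-D3(BJ)/def2-SVP, which also gave geometries and harmonic frequencies; each gas counts as ideal, 1 atm, 298.15 K; in this class two molecules meet at the saddle point. Three terms lead from the electronic barrier to the free energy of activation: zero-point energy, thermal enthalpy, and minus the temperature times the entropy, each as a change. The electronic barrier of this step, 22.4 kcal/mol, becomes 33.1 kcal/mol in free energy: the correction amounts to +10.7 kcal/mol. At the saddle point the two partners travel and tumble as one body; the free motion that is lost shows in the entropy term, +10.7 kcal/mol by itself. The corrections of 119 counted steps of the class have a median of +11.0 kcal/mol; four fifths lie from +10.5 kcal/mol to +12.3 kcal/mol; the step told here lies inside that range. With only the electronic barrier of a further step in hand: add 11.0 kcal/mol, keep 1.3 kcal/mol as margin; at least four of five counted steps lay inside. This step's own sum, 33.4 kcal/mol, misses the computed 33.1 kcal/mol by 0.3 kcal/mol: inside the margin.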